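`CC(C)[C@@H](C)[c:3]1[n:9][s:6][c:8](=O)[o:1]1`

Start with what hangs on the ring: C3 carries a branched alkyl group, attached through a stereocentre that bears one hydrogen, a methyl group and an isopropyl group, and C8 carries a carbonyl oxygen outside the ring, as drawn in `CC(C)[C@@H](C)[c:3]1[n:9][s:6][c:8](=O)[o:1]1>>CC(C)[C@@H](C)[C:3]#[N+:9][S-:6].O=[C:8]=[O:1]`. The step drawn here, read from left to right, is a loss of carbon dioxide from a 1,3,4-oxathiazol-2-one to a nitrile sulfide. The starting material is a neutral five-membered ring, and going round it from C3 the atoms run N9, S6, C8, O1 and back to C3. Two ring bonds break, C3-O1 and S6-C8, and the ring opens into two separate molecules. One product is carbon dioxide, made of C8, O1 and the carbonyl oxygen. C8-O1 rises to a double bond there, and O1 has C8 as its only partner. The other product is an open chain that holds the alkyl group at C3 and ends in S6. In this chain C3-N9 is drawn as a triple bond, N9 carries a formal positive charge and S6 a formal negative charge. S6 has a single partner, N9, while C3 has two, N9 and the alkyl carbon. No bond on the product side joins two atoms that were apart in the ring.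

Both levels are run on one set of geometries, from B3LYP-D3(BJ)/def2-SVP; a reaction energy is the difference between the separate, relaxed molecules of the two sides; the energies are electronic, in the gas phase. The reaction energy of this step is 10.0 kcal/mol at B3LYP/def2-SVP, 14.9 kcal/mol at B3LYP-D3(BJ)/def2-SVP; that is a shift of +4.9 kcal/mol. Among the 261 steps counted for this class, the median shift is +4.8 kcal/mol and eight of ten fall between +4.5 kcal/mol and +5.3 kcal/mol; this step is among those counted and lies inside that span. As to a further step of the class, the reaction energy at B3LYP-D3(BJ)/def2-SVP is estimated as the one at B3LYP/def2-SVP plus 4.8 kcal/mol, usually to within 0.5 kcal/mol, as far as that span reaches from the median; that margin is on the change of level alone. On this step: 10.0 kcal/mol plus 4.8 kcal/mol gives 14.8 kcal/mol; at B3LYP-D3(BJ)/def2-SVP the calculation gives 14.9 kcal/mol, a gap of 0.1 kcal/mol, inside the margin.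

How often such an estimate holds was counted on some computed cases of the class; for further cases it may hold less often.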